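Look at the drawing first: `C1CC1[N+:6](=[CH2:5])[O-:1].C[C:4]#[C:8]c1ccc(Cl)cc1>>C[C:4]1=[C:8](c2ccc(Cl)cc2)[CH2:5][N:6](C2CC2)[O:1]1`. C5 is a bare methylene end, double-bonded to N6. N6 carries the cyclopropyl group and O1, which bears the negative charge. On the alkyne, C4 has a methyl group and C8 has the chlorophenyl ring. The two new bonds, C5-C8 and O1-C4, close a ring of five atoms in the product: C5, C8, C4, O1 and N6. C8-C4 drops to a double bond, and C5-N6 drops to a single bond.

The step drawn here, read from left to right, is a 1,3-dipolar cycloaddition of a nitrone to an alkyne.

The forecaster expected a barrier above that of an activated alkene, because the triple bond is unpolarized and both substituents must bend out of the linear axis. The forecaster reasoned that the step should run downhill, with two new single bonds taking the place of the alkyne pi bond and the carbon-nitrogen pi bond. The forecaster thought that the weak alkyne pi bond and conjugation with the aryl ring should add to that gain.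

Now to the energies: energies are given in electronic energy at ωB97M-V/def2-TZVP//B3LYP-D3(BJ)/def2-SVP in the gas phase and a barrier is counted from the separated molecules, unless something else is named. The calculation places the saddle point at a 14.2 kcal/mol barrier in electronic energy above the separated molecules at ωB97M-V/def2-TZVP//B3LYP-D3(BJ)/def2-SVP in the gas phase. On the height of this climb, the blind forecast of 16.0 kcal/mol for the barrier in electronic energy above the separated molecules at ωB97M-V/def2-TZVP//B3LYP-D3(BJ)/def2-SVP in the gas phase turned out 1.8 kcal/mol too high, which counts as a hit.

Zero-point energy is the next kind, and with it the saddle point stands at a 15.2 kcal/mol barrier in electronic energy with zero-point energy above the separated molecules at ωB97M-V/def2-TZVP//B3LYP-D3(BJ)/def2-SVP in the gas phase. Enthalpy gives a 14.8 kcal/mol barrier in enthalpy above the separated molecules at ωB97M-V/def2-TZVP//B3LYP-D3(BJ)/def2-SVP in the gas phase. Free energy comes next: the barrier, counted from the separated molecules, rises by 13.8 kcal/mol when free energy (harmonic, 1 atm) takes the place of electronic energy at B3LYP-D3(BJ)/def2-SVP in the gas phase. The climb itself comes out as a 28.0 kcal/mol barrier in free energy (harmonic, 1 atm) above the separated molecules at ωB97M-V/def2-TZVP//B3LYP-D3(BJ)/def2-SVP in the gas phase. Treating the low modes after Grimme yields a 28.9 kcal/mol barrier in free energy (low modes after Grimme, 1 atm) above the separated molecules at ωB97M-V/def2-TZVP//B3LYP-D3(BJ)/def2-SVP in the gas phase.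

A free energy for dissolved species refers to a standard state of unit molar concentration, the reference at which every species is taken. Switching to that state, the harmonic treatment yields a 26.1 kcal/mol barrier in free energy (harmonic, 1 M) above the separated molecules at ωB97M-V/def2-TZVP//B3LYP-D3(BJ)/def2-SVP in the gas phase. The Grimme treatment yields a 27.0 kcal/mol barrier in free energy (low modes after Grimme, 1 M) above the separated molecules at ωB97M-V/def2-TZVP//B3LYP-D3(BJ)/def2-SVP in the gas phase.

All of these count from the separated molecules. The two partners also form a complex, the minimum at the reactant end of the path, and that gives a second starting point. From there the calculation has a 21.0 kcal/mol barrier in electronic energy above the complex of the two partners at ωB97M-V/def2-TZVP//B3LYP-D3(BJ)/def2-SVP in the gas phase. In free energy the same saddle point stands at a 22.7 kcal/mol barrier in free energy (low modes after Grimme, 1 M) above the complex of the two partners at ωB97M-V/def2-TZVP//B3LYP-D3(BJ)/def2-SVP in the gas phase.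

Now a check on the distance between the two zeros at the geometry level. Counted from the complex of the two partners the barrier in electronic energy at B3LYP-D3(BJ)/def2-SVP in the gas phase is 8.9 kcal/mol higher than counted from the separated molecules. Keep basis-set superposition in mind: with a double-zeta basis, partners that sit close use each other's basis functions, so the complex and the saddle point both come out a few kcal/mol too low relative to the separated molecules.

Last, where the step leads. The path ends with a reaction energy that comes to -37.5 kcal/mol in electronic energy between the minima at the two ends of the path at B3LYP-D3(BJ)/def2-SVP in the gas phase. The step has a reaction energy that comes to -41.0 kcal/mol in electronic energy between the minima at the two ends of the path at ωB97M-V/def2-TZVP//B3LYP-D3(BJ)/def2-SVP in the gas phase. The separate molecules show a reaction energy that comes to -51.1 kcal/mol in electronic energy between the separate, relaxed molecules of the two sides at ωB97M-V/def2-TZVP//B3LYP-D3(BJ)/def2-SVP in the gas phase. The blind forecast of -42.0 kcal/mol for the reaction energy in electronic energy between the separate, relaxed molecules of the two sides at ωB97M-V/def2-TZVP//B3LYP-D3(BJ)/def2-SVP in the gas phase turned out 9.1 kcal/mol too high.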